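`Cl[B:9](Cl)[CH2:4]/[CH:6]=[CH:8]/c1ccccn1`

What does exchanging the 2-pyridyl group on C8 for a trimethylsilyl group do to the shift of a dichloroboryl group from one end of a three-carbon chain to the other?

The 2-pyridyl member is drawn as `Cl[B:9](Cl)[CH2:4]/[CH:6]=[CH:8]/c1ccccn1>>Cl[B:9](Cl)[C@@H:8](c1ccccn1)[CH:6]=[CH2:4]`, and the trimethylsilyl member as `C[Si](C)(C)/[CH:8]=[CH:6]/[CH2:4][B:9](Cl)Cl>>C[Si](C)(C)[C@H:8]([CH:6]=[CH2:4])[B:9](Cl)Cl`. In both reactants B9 bears two chlorines and sits on the methylene end C4, C6 stands in the middle of the chain, and C8 carries the varied group and one hydrogen. The B9-C8 bond forms and the B9-C4 bond breaks, while C4-C6 rises to a double bond and C6-C8 drops to a single bond. The varied group therefore stands directly on an atom that gains a bond, and C4 carries no such group in either member.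

From these structures the forecaster reasoned that the pyridyl ring on C8 would spread the allylic charge of the transition state over the ring. It reasoned that the ring nitrogen would reach its lone pair toward the empty orbital on boron as boron approached C8. The forecaster thought the trimethylsilyl group would give weaker support to that delocalized charge, and it expected the methyl groups on silicon to press against the chlorines on boron. The forecaster expected the 2-pyridyl member to have the lower barrier, and it guessed how wide the gap to the other member would be.

Unless something else is named, an energy here is an electronic energy at ωB97M-V/def2-TZVP on geometries from B3LYP-D3(BJ)/def2-SVP in the gas phase and a barrier is counted from the reactant at its lowest located minimum. On the direction of the difference, the blind forecast that the 2-pyridyl member would have the lower barrier does not hold: the barrier in electronic energy above the reactant at its lowest located minimum at ωB97M-V/def2-TZVP//B3LYP-D3(BJ)/def2-SVP in the gas phase for the trimethylsilyl member, 19.0 kcal/mol, is lower than that for the 2-pyridyl member, 21.0 kcal/mol. The blind forecast of 3.0 kcal/mol for the gap by which the 2-pyridyl member would lie below the other, both barriers taken in electronic energy above the reactant at its lowest located minimum at ωB97M-V/def2-TZVP//B3LYP-D3(BJ)/def2-SVP in the gas phase, came out 5.0 kcal/mol too large. The barrier in electronic energy above the reactant at its lowest located minimum at ωB97M-V/def2-TZVP//B3LYP-D3(BJ)/def2-SVP in the gas phase of the 2-pyridyl member lies 2.0 kcal/mol above that of the trimethylsilyl member.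

Now the two transition states, bond by bond, starting at C8, the atom that carries the group. By bond order is meant the Wiberg bond order in the IAO basis, by charge the IAO charge, at B3LYP-D3(BJ)/def2-SVP. The two members are about the same in the B9-C8 distance, the charge on B9 and the charge on C4, all at the transition state. The breaking bond comes next: B9-C4 at the transition state of the trimethylsilyl member, 1.84 Å, is shorter than that bond at the transition state of the 2-pyridyl member, 1.88 Å. Each member can then be read on its own. At the transition state of the 2-pyridyl member, B9-C8 is further along than B9-C4, and at the transition state of the trimethylsilyl member, B9-C4 is less advanced than B9-C8. On the position along the path, the transition state is central in both members.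

The charge on the substituted carbon is the next thing to look at: the charge on C8 at the transition state of the trimethylsilyl member, -0.47 e, is more negative than that at the transition state of the 2-pyridyl member, -0.21 e.

As for where the step ends, the reaction energy in electronic energy between the reactant and the product, each at its lowest located minimum at ωB97M-V/def2-TZVP//B3LYP-D3(BJ)/def2-SVP in the gas phase for the 2-pyridyl member, 4.9 kcal/mol, is higher than that for the trimethylsilyl member, -4.9 kcal/mol.

For the level of the geometries, the barrier in electronic energy above the reactant at its lowest located minimum at B3LYP-D3(BJ)/def2-SVP in the gas phase for the trimethylsilyl member, 21.2 kcal/mol, is lower than that for the 2-pyridyl member, 24.5 kcal/mol.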